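`o1[cH:9][cH:2][cH:3][cH:5]1.CC(=O)[C:6](C)=[CH2:8]>>CC(=O)[C@:6]1(C)[C@H:5]2O[C@H:9]([CH:2]=[CH:3]2)[CH2:8]1`

`o1[cH:9][cH:2][cH:3][cH:5]1.C[C:6](C=O)=[CH2:8]>>C[C@@:6]1(C=O)[C@H:5]2O[C@H:9]([CH:2]=[CH:3]2)[CH2:8]1`

The two reactions shown share their class: either one, taken from left to right as drawn, is a Diels-Alder reaction.

The single change between the two structures lies on C6: the acetyl member carries an acetyl group there, the formyl member a formyl group. In each reaction the left-hand side holds two separate molecules. One is furan, a five-membered ring in which oxygen joins C5 and C9, with double bonds drawn at C9-C2 and C3-C5. The other is an alkene with the double bond C8-C6, where C8 is a methylene end and C6 bears a methyl group and the group that varies. The right-hand side of each reaction holds one bicyclic molecule. Two bonds form, C9-C8 and C5-C6, and they close a six-membered carbon ring through C5, C6, C8, C9, C2 and C3, with the oxygen as a bridge between C5 and C9. No bond breaks in the drawing. C9-C2, C3-C5 and C8-C6 each drop to a single bond, and C2-C3 rises to a double bond. The changed group stands directly on C6, an atom whose bonds change, on both sides. On the left-hand side C6 is an alkene carbon; on the right-hand side it is a ring carbon bonded to C5 and C8, with the acetyl or formyl group attached to it as a substituent.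

The four reaction energies are electronic energies, computed for the gas phase; lower means further towards the negative; at 1.0 kcal/mol or less apart, two reaction energies are too close to call; the four numbers rest on the structures optimised at B3LYP-D3(BJ)/def2-SVP; for both members the reaction energy is taken between the separate, relaxed molecules of the two sides, right-hand side less left-hand side. The acetyl member has a reaction energy of -6.1 kcal/mol at B3LYP-D3(BJ)/def2-SVP, the formyl member one of -4.4 kcal/mol; the two differ by 1.7 kcal/mol, with the acetyl member the lower. At B3LYP-D3(BJ)/def2-TZVP the acetyl member shows a reaction energy of -1.2 kcal/mol, the formyl member one of 0.4 kcal/mol: a difference of 1.6 kcal/mol, and the acetyl member lies lower. The difference, the formyl member's reaction energy less the acetyl member's, is itself a reaction energy: that of a formal exchange, the formyl member's reaction run forwards and the acetyl member's run backwards. As the level changes, the acetyl member's reaction energy shifts by +4.9 kcal/mol, the formyl member's by +4.8 kcal/mol; the difference between the two changes by 0.1 kcal/mol, from +1.7 kcal/mol to +1.6 kcal/mol. For this class the count runs over 3,580 pairs, which draw on 3,825 reactions: one reaction energy shifts by 7.7 kcal/mol and a pair's difference by 0.4 kcal/mol (median sizes); in eight pairs out of ten the difference changes by 0.9 kcal/mol at most; for the 2,304 pairs that can be ranked at B3LYP-D3(BJ)/def2-SVP, the ranking at B3LYP-D3(BJ)/def2-TZVP is the same in 2,049, reversed in 27 and too close to call in 228; this pair was itself counted. Given a further pair from this class, the difference at B3LYP-D3(BJ)/def2-SVP serves as the estimate at B3LYP-D3(BJ)/def2-TZVP, to within 0.9 kcal/mol eight times out of ten; of the 2,304 ranked pairs the ranking survives in 2,049; for a single reaction energy the median shift is 7.7 kcal/mol, two times the difference's 0.4 kcal/mol or more; agreement between the two settings is counted; the accuracy of either level is a separate matter. This pair: a change of 0.1 kcal/mol in the difference, within the 0.9 kcal/mol that covers eight pairs in ten; at B3LYP-D3(BJ)/def2-SVP as at B3LYP-D3(BJ)/def2-TZVP, the lower reaction energy belongs to the acetyl member.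

How often such an estimate holds was counted on some computed cases of the class; for further cases it may hold less often.

The reaction energies are better taken from ωB97M-V/def2-TZVP, which on the same geometries gives -10.9 kcal/mol for the acetyl member and -9.4 kcal/mol for the formyl member. In electronic energy the step for the formyl member is therefore downhill, not uphill.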